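`CC1(N)N[C:9](C)(C)[C:7]1=O.[CH4:2]`

Which of the bonds C9-H2, C2-C7, C2-H2 and C9-C7 have to be made, which have to be broken in `CC1(N)N[C:9](C)(C)[C:7]1=O.[CH4:2]>>CC(N)(N[CH:9](C)C)[C:7](=O)[CH3:2]`, and how high is the barrier of this step? In this step, as in every member of its class, a carbon-carbon bond forms, a carbon-hydrogen bond forms, a carbon-carbon bond breaks and a carbon-hydrogen bond breaks; the members are steps that start from two molecules, all from a public data set and recomputed here. Of a structure only the changing bonds, and which of them have an atom in common, decide on membership; 10 non-hydrogen atoms is the largest member's size.

One reactant is a ketone with its carbonyl group on a four-membered ring of three carbons and one nitrogen. The carbonyl carbon is C7. Its two ring neighbours are C9, which bears two methyl groups, and a carbon bearing one methyl group and one amino group. The ring nitrogen, which bears a hydrogen, links those two neighbours. In the ketone C9 bears no hydrogen, and C7 is bonded to no carbon beyond its two ring neighbours. The other reactant is methane, whose carbon C2 bears H2 and three further hydrogens. C9-C7 breaks and opens the ring, C2-H2 breaks in methane, C2-C7 forms at the carbonyl carbon and C9-H2 forms at the dimethyl carbon. At the saddle point the reacting atoms C9, H2, C2 and C7 form a ring of four atoms. The product is an open chain. C7 now bears the methyl group of C2 beside its oxygen, which makes an acetyl group, and C9 now bears the former H2, which makes an isopropyl group on the former ring nitrogen.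

Counted from the separated molecules: electronic energies, gas phase, geometries from B3LYP-D3(BJ)/def2-SVP throughout. The barrier of this step: 75.2 kcal/mol at B3LYP-D3(BJ)/def2-SVP; 80.8 kcal/mol at ωB97M-V/def2-TZVP; the move, +5.6 kcal/mol. Among the 86 steps of its class computed alike the median move is +5.7 kcal/mol; between +4.0 kcal/mol and +8.3 kcal/mol lie eight of ten: this step lies inside that span. Take the barrier at B3LYP-D3(BJ)/def2-SVP of a next step computed alike and add the median of its class; the barrier at ωB97M-V/def2-TZVP should lie within 2.6 kcal/mol of that: in the class itself that held for eight of ten or more of the steps. If nothing is added, this step's barrier at B3LYP-D3(BJ)/def2-SVP is 5.6 kcal/mol off the one at ωB97M-V/def2-TZVP; once the median is added the distance is 0.1 kcal/mol (the sum: 80.9 kcal/mol): within the allowance. This step is one of the 86 steps counted.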